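How high is the barrier of this step, and how far does that number differ from one level of theory to another?

Good question, so let us take it slowly. The bonds to be made and broken can be read off the reaction as drawn, `CC[C:2]([CH:5]=[CH2:7])=[CH2:6].O=C1NC(=O)[CH:4]=[CH:3]1>>CC[C:2]1=[CH:5][CH2:7][C@H:3]2C(=O)NC(=O)[C@H:4]2[CH2:6]1`. C7-C3 and C6-C4 are the two new bonds, and no bond breaks outright. C7-C5, C2-C6 and C3-C4 each drop to a single bond, and C5-C2 rises to a double bond. Now look at where those atoms sit. C6, C2, C5 and C7 make up the four-carbon chain of the partner that carries the ethyl group on C2. C3 and C4 are the two ring carbons bearing hydrogen in the other partner, a five-membered ring that also holds two carbonyl groups and a nitrogen. In the product, C2, C5, C7, C3, C4 and C6 make a six-membered ring, fused to the five-membered ring at C3-C4, and the ethyl group stands on C2. As drawn, from left to right, this step is a Diels-Alder reaction.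

Between the two sides lies a saddle point, where the reacting atoms form a ring of six atoms, with an exo shape. That saddle point and the minima on both sides were optimised at B3LYP-D3(BJ)/def2-SVP. Two further levels, PBE0-D3(BJ)/def2-TZVP and ωB97M-V/def2-TZVP, enter as single points on those geometries. So there are three things to ask. How high is the saddle point? What does each of the other levels give for it? And by how much does each of them shift the barrier?

For the energies, energies are given in electronic energy at B3LYP-D3(BJ)/def2-SVP in the gas phase, unless something else is named, and a barrier is counted from the separated molecules. For this step the calculation gives a barrier of 7.9 kcal/mol in electronic energy above the separated molecules at B3LYP-D3(BJ)/def2-SVP in the gas phase. The next single point yields a barrier of 8.8 kcal/mol in electronic energy above the separated molecules at PBE0-D3(BJ)/def2-TZVP//B3LYP-D3(BJ)/def2-SVP in the gas phase. The remaining single point comes out with a barrier of 14.7 kcal/mol in electronic energy above the separated molecules at ωB97M-V/def2-TZVP//B3LYP-D3(BJ)/def2-SVP in the gas phase.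

Now the two ends of the step, taken on their own. The computed minima on the two sides have a reaction energy in electronic energy between the separate, relaxed molecules of the two sides at B3LYP-D3(BJ)/def2-SVP in the gas phase that comes to -49.3 kcal/mol. The next single point yields a reaction energy in electronic energy between the separate, relaxed molecules of the two sides at PBE0-D3(BJ)/def2-TZVP//B3LYP-D3(BJ)/def2-SVP in the gas phase that comes to -53.0 kcal/mol. The remaining one comes out with a reaction energy in electronic energy between the separate, relaxed molecules of the two sides at ωB97M-V/def2-TZVP//B3LYP-D3(BJ)/def2-SVP in the gas phase that comes to -49.8 kcal/mol.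

That leaves your second question, which we take in the same order as before. Set against B3LYP-D3(BJ)/def2-SVP, PBE0-D3(BJ)/def2-TZVP//B3LYP-D3(BJ)/def2-SVP moves the barrier, counted from the separated molecules, by 0.9 kcal/mol, which counts as about the same, both in electronic energy in the gas phase. For the remaining single point, set against B3LYP-D3(BJ)/def2-SVP, ωB97M-V/def2-TZVP//B3LYP-D3(BJ)/def2-SVP raises the barrier, counted from the separated molecules, by 6.8 kcal/mol, both in electronic energy in the gas phase.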